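`C[C:7]#[N+:4][CH2-:3].O=[N+]([O-])/[CH:9]=[CH:1]/C1CC1`

On seeing the two structures, the forecaster thought of a ring closure in which a three-atom unit adds across a carbon-carbon double bond. The drawn molecules make the bookkeeping plain: partner A is `[CH2-][N+]#CC`, which bears C3, N4 and C7, and partner B is `O=[N+]([O-])/C=C/C1CC1`, which bears C1 and C9. In partner A the methylene carbon C3 carries the formal negative charge, N4 carries the formal positive charge, and C7 bears a methyl group. In partner B the nitro group stands on C9 and the cyclopropyl ring on C1. The product `C[C:7]1=[N:4][CH2:3][C@@H:1](C2CC2)[C@@H:9]1[N+](=O)[O-]` contains a new five-membered ring, in which C3-C1 forms and C7-C9 forms.

The forecaster reasoned that the nitro group would pull electron density out of the alkene and make C1 the site open to attack. It thought that the cyclopropyl group would be too weak a donor to reverse that. On the other molecule, the forecaster judged that C3 should be the nucleophilic end, and that C7 would complete the ring only once charge had flowed. The forecaster therefore pictured a transition state built around the attack of C3 on C1, and it expected the C7-C9 contact to be the longer of the two. The forecaster also argued that a dipole of this kind should react readily with such an alkene, so that the barrier should be low. From a low barrier the forecaster inferred that the transition state would be early.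

Now to what the calculation finds, starting with the geometry. The optimised saddle point has a C3-C1 distance of 2.46 Å at the transition state. On that distance, the forecast of 2.20 Å for C3-C1 came out 0.26 Å too short. The other new contact comes out as a C7-C9 distance of 2.54 Å. The forecast of 2.90 Å for C7-C9 came out 0.36 Å too long. For scale, the finished ring shows a C3-C1 distance of 1.55 Å at the product end of the path and a C7-C9 distance of 1.54 Å.

Distances are one way to look at a saddle point, and electron counts are another. For these, the charges are IAO charges and the bond orders are of Wiberg's kind, in the IAO basis, at B3LYP-D3(BJ)/def2-SVP. At the saddle point, partner A has given up 0.23 e of charge at the transition state. Within partner A, the calculation assigns -0.31 e on C3 at the reactant end of the path and -0.28 e on C3 at the transition state. Within partner B, the attacked carbon carries -0.07 e on C1 at the reactant end of the path and -0.12 e on C1 at the transition state. For the new bonds themselves, the bond order of C3-C1 at the transition state, 0.25, is larger than that of C7-C9, 0.14. The alkene bond of partner B keeps a bond order of 1.58 for C9-C1 at the transition state. Measured against the whole change, on average the two forming bonds stand at 19% of their change in bond order. As to where the saddle point lies along the way, the blind forecast that the transition state would be early holds: the transition state is early.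

What remains is the energy. One convention covers it: what follows is enthalpy at ωB97M-V/def2-TZVP on geometries from B3LYP-D3(BJ)/def2-SVP in the gas phase wherever nothing else is named, with each barrier counted from the separated molecules. The ring closure comes with a -72.5 kcal/mol reaction energy in enthalpy between the separate, relaxed molecules of the two sides at ωB97M-V/def2-TZVP//B3LYP-D3(BJ)/def2-SVP in the gas phase. The cost of bending the two molecules can be split up: the 10.9 kcal/mol of electronic energy to distort partner A, the 4.3 kcal/mol of electronic energy to distort partner B and the electronic interaction energy of -19.1 kcal/mol between them add up to the barrier of -3.9 kcal/mol in electronic energy above the separated molecules at B3LYP-D3(BJ)/def2-SVP in the gas phase. The climb itself comes out as a 0.3 kcal/mol barrier in enthalpy above the separated molecules at ωB97M-V/def2-TZVP//B3LYP-D3(BJ)/def2-SVP in the gas phase. Against that figure, the blind forecast of 6.0 kcal/mol for the barrier in enthalpy above the separated molecules at ωB97M-V/def2-TZVP//B3LYP-D3(BJ)/def2-SVP in the gas phase came out 5.7 kcal/mol too high.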